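`Br[C:8]([CH:6]=[CH2:5])=[CH2:4].C/[N:3]=[CH:2]/C1CC1`

Bromine sits on C8 of the diene `[CH2:5]=[CH:6][C:8](=[CH2:4])Br`, an inner carbon next to the methylene end C4, and C6 beside it bears hydrogen. The imine `C/[N:3]=[CH:2]/C1CC1` carries a cyclopropyl group on C2 and a methyl group on N3. With labels, the step is `Br[C:8]([CH:6]=[CH2:5])=[CH2:4].C/[N:3]=[CH:2]/C1CC1>>C[N:3]1[CH2:5][CH:6]=[C:8](Br)[CH2:4][C@@H:2]1C1CC1`. The step drawn here, read from left to right, is a hetero-Diels-Alder reaction of a diene with a heterodienophile. C4-C2 and C5-N3 form. C4-C8, C6-C5 and C2-N3 each drop to a single bond, and C8-C6 rises to a double bond. The product `C[N:3]1[CH2:5][CH:6]=[C:8](Br)[CH2:4][C@@H:2]1C1CC1` is a six-membered ring holding N3, with bromine on C8 and the cyclopropyl group on C2.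

The forecaster judged the imine a poor dienophile because it saw no strong electron-withdrawing group on it. It reasoned that a carbon-nitrogen double bond should be more reluctant than a carbon-carbon one. It thought the bromine should change the electronics of the diene only weakly. It assumed that the s-cis form of the diene would cost some energy at the transition state. One would therefore expect a barrier clearly above that of an ordinary all-carbon counterpart. The forecaster reasoned that swapping two pi bonds for two sigma bonds should run strongly downhill. It expected less release than in the all-carbon case because the carbon-nitrogen pi bond would be strong and the new carbon-nitrogen sigma bond would not be especially strong.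

In what comes next, unless something else is named, barriers are counted from the separated molecules and given in electronic energy, in the gas phase, at ωB97M-V/def2-TZVP//B3LYP-D3(BJ)/def2-SVP. The calculation finds a 22.4 kcal/mol barrier above the separated molecules, in electronic energy at ωB97M-V/def2-TZVP//B3LYP-D3(BJ)/def2-SVP in the gas phase. The blind forecast of 27.0 kcal/mol for the barrier in electronic energy above the separated molecules at ωB97M-V/def2-TZVP//B3LYP-D3(BJ)/def2-SVP in the gas phase lies 4.6 kcal/mol over the calculated value.

The same saddle point can be quoted in other kinds of energy. Next comes a 24.3 kcal/mol barrier above the separated molecules, in electronic energy with zero-point energy at ωB97M-V/def2-TZVP//B3LYP-D3(BJ)/def2-SVP in the gas phase. The thermal correction leaves a 23.6 kcal/mol barrier above the separated molecules, in enthalpy at ωB97M-V/def2-TZVP//B3LYP-D3(BJ)/def2-SVP in the gas phase. The step to free energy brings a 37.4 kcal/mol barrier above the separated molecules, in free energy (harmonic, 1 atm) at ωB97M-V/def2-TZVP//B3LYP-D3(BJ)/def2-SVP in the gas phase. Grimme's treatment of the low modes yields a 38.2 kcal/mol barrier above the separated molecules, in free energy (low modes after Grimme, 1 atm) at ωB97M-V/def2-TZVP//B3LYP-D3(BJ)/def2-SVP in the gas phase.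

A standard state for dissolved molecules fixes the concentration of each one on the molar scale, in place of a pressure. On that footing the saddle point stands at a 35.5 kcal/mol barrier above the separated molecules, in free energy (harmonic, 1 M) at ωB97M-V/def2-TZVP//B3LYP-D3(BJ)/def2-SVP in the gas phase. The low-mode variant has a 36.3 kcal/mol barrier above the separated molecules, in free energy (low modes after Grimme, 1 M) at ωB97M-V/def2-TZVP//B3LYP-D3(BJ)/def2-SVP in the gas phase.

All of these count from the separated molecules. The two partners also form a complex at the reactant end of the path, and this minimum is a zero of its own. From it the calculation has a 25.2 kcal/mol barrier above the complex of the two partners, in electronic energy at ωB97M-V/def2-TZVP//B3LYP-D3(BJ)/def2-SVP in the gas phase. Beside that stands a 30.5 kcal/mol barrier above the complex of the two partners, in free energy (harmonic, 1 M) at ωB97M-V/def2-TZVP//B3LYP-D3(BJ)/def2-SVP in the gas phase. The gap between the two zeros has a value of its own. Counted from the complex of the two partners the barrier in electronic energy at B3LYP-D3(BJ)/def2-SVP in the gas phase is 4.2 kcal/mol higher than counted from the separated molecules. One caution: in a basis of this size each partner borrows the other's basis functions once the two are close, which lowers the complex and the transition state by a few kcal/mol against the separated molecules (basis-set superposition).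

Where the step leads is the last question. On the energy of the whole step, the blind forecast of -29.0 kcal/mol for the reaction energy in electronic energy between the separate, relaxed molecules of the two sides at ωB97M-V/def2-TZVP//B3LYP-D3(BJ)/def2-SVP in the gas phase lies 5.5 kcal/mol over the calculated value. The step has a -34.5 kcal/mol reaction energy between the separate, relaxed molecules of the two sides, in electronic energy at ωB97M-V/def2-TZVP//B3LYP-D3(BJ)/def2-SVP in the gas phase. Its path has a -28.6 kcal/mol reaction energy between the minima at the two ends of the path, in electronic energy at B3LYP-D3(BJ)/def2-SVP in the gas phase. The same path shows a -30.3 kcal/mol reaction energy between the minima at the two ends of the path, in electronic energy at ωB97M-V/def2-TZVP//B3LYP-D3(BJ)/def2-SVP in the gas phase.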